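Which bonds change in `C[C@H:8]1[CH:4]=[C:2](CC#N)[CH2:1][S:6]1(=O)=O>>C/[CH:8]=[CH:4]/[C:2](CC#N)=[CH2:1].O=[S:6]=O`, and how high is the barrier of this step? As drawn, from left to right, this step is a cheletropic loss of sulfur dioxide from a 3-sulfolene to a diene.

Two bonds have to break, C8-S6 and C1-S6, and both are bonds to the same sulfur atom. No atoms that are unbonded in the reactant become bonded. The remaining changes lie in the carbon chain: C8-C4 rises to a double bond, C2-C1 rises to a double bond, and C4-C2 drops to a single bond. All five changes belong to the same step as drawn.

The reactant `C[C@H:8]1[CH:4]=[C:2](CC#N)[CH2:1][S:6]1(=O)=O` is a five-membered ring of four carbon atoms and one sulfur atom, joined in the sequence S6, C1, C2, C4, C8 and back to S6. S6 carries two oxygen atoms, each drawn with a double bond, and it keeps both of them in the reaction as drawn. C1 is a methylene group between S6 and C2. C2 carries a side chain, a methylene group that ends in the cyano group, and none of the bonds of this side chain changes. C4 bears one hydrogen atom. C8 bears one hydrogen atom and a methyl group and is the stereocentre of the reactant, drawn with a defined configuration. The two carbon atoms on sulfur thus differ as drawn: C1 bears two hydrogen atoms, C8 a hydrogen atom and a methyl group.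

What is new in the diene `[CH2:1]=[C:2](/[CH:4]=[CH:8]/C)CC#N` is an open chain: C1 is a terminal methylene group, C8 is a stereocentre no longer, and the double bond at C8 is drawn with the methyl group and C2 trans. The other product, `O=[S:6]=O`, is sulfur dioxide, made up of S6 and its two oxygen atoms.

B3LYP-D3(BJ)/def2-SVP for energies, geometries and harmonic frequencies alike, an ideal gas at 298.15 K and 1 atm; in this class one molecule passes through the saddle point, and barriers count from the reactant at its lowest located minimum. A Gibbs free energy of activation adds to the electronic barrier the changes in zero-point energy, thermal enthalpy and, times minus the temperature, entropy. A correction of -2.9 kcal/mol leads from 19.3 kcal/mol in electronic energy to 16.4 kcal/mol in free energy. One molecule keeps its translation and nearly all its rotation: the entropy term alone comes to -1.2 kcal/mol. Four in five of 488 counted reactions of the class show a correction from -3.3 kcal/mol to -1.8 kcal/mol, median -2.6 kcal/mol; here it lies inside that range. Among these reactions a correction of -2.6 kcal/mol brought the electronic barrier to the one in free energy, within a margin of 0.8 kcal/mol, in at least four cases in five. Here: 16.7 kcal/mol with the median correction, 16.4 kcal/mol by the calculation: 0.3 kcal/mol apart, inside the margin. B3LYP-D3(BJ)/def2-SVP puts this step's electronic barrier too low: on the same geometries ωB97M-V/def2-TZVP gives 32.7 kcal/mol.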